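`C[C:8]([CH3:4])=[C:2](C)[N-:10][N+:9]#[C:1]c1ccc(C#N)cc1`

The bond H4-C1 has to be made and the bond H4-C4 has to be broken in `C[C:8]([CH3:4])=[C:2](C)[N-:10][N+:9]#[C:1]c1ccc(C#N)cc1>>C[C:8](=[CH2:4])/[C:2](C)=[N:10]\[N:9]=[CH:1]\c1ccc(C#N)cc1`. The step drawn here, read from left to right, is a [1,6] shift of hydrogen from a methyl group, cis to the dipole on the far carbon of the vinyl group, to the nitrile carbon of an N-vinyl nitrile imine, giving an azine. This shift is one of two rival steps of this nitrile imine, and this calculation does not show it to beat the other, ring closure to a 4H-pyrazole.

What does the reactant carry at its reacting atoms? It is a neutral molecule with two formal charges, plus on N9 and minus on N10. N9 is joined to C1 by a triple bond and to N10 by a single bond. C1 bears a benzene ring, which has a cyano group para to C1, and C1 holds no hydrogen. N10 is bonded to C2, which bears a methyl group and stands in a double bond to C8. C8 bears two methyl groups. One of them is C4, and H4 is one of its three hydrogens.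

How far apart do the two ends stand in the drawing? The chain runs C4, C8, C2, N10, N9, C1, which makes six atoms from the carbon that gives up the hydrogen to the carbon that takes it.

What is new in the product? Both formal charges are gone. C1 now bears the former H4 beside the benzene ring, and N9-C1, drawn triple in the reactant, is a double bond. C2-N10 rises to a double bond, C8-C2 drops to a single bond, and C4-C8 rises to a double bond. C4 is now a methylene end with two hydrogens.

The geometries come from B3LYP-D3(BJ)/def2-SVP; the barriers, electronic energies in the gas phase, count from the reactant at its lowest located minimum. -0.6 kcal/mol: by so much this step's barrier moves from B3LYP-D3(BJ)/def2-SVP, 24.0 kcal/mol, to ωB97M-V/def2-TZVP, 23.4 kcal/mol. In its class 99 steps are computed alike, median move +1.3 kcal/mol; eight of ten of those steps lie between -0.2 kcal/mol and +2.3 kcal/mol: this step lies under the lower end of that span. In size the class's median move, +1.3 kcal/mol, stays under the allowance, so the allowance matters more; on a next step computed alike the B3LYP-D3(BJ)/def2-SVP barrier and the class's median together estimate the barrier that ωB97M-V/def2-TZVP would give, allowance 1.5 kcal/mol: no fewer than eight of ten counted steps lay within the allowance. With no median added, this step's two barriers, 24.0 kcal/mol and 23.4 kcal/mol, are 0.6 kcal/mol apart; after the median is added the sum, 25.3 kcal/mol, stands 1.9 kcal/mol away, outside the allowance; here the barrier at B3LYP-D3(BJ)/def2-SVP taken as it is lies nearer than the sum. This step belongs to the 99 steps counted.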